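Let us start from what is drawn. In the methyl member `C=[N:6]/C(O)=[C:1](/C)[C:2](=C)C` the carbon C2 is bonded to C1, carries a terminal methylene group by a double bond, and holds a methyl group. N6 is the imine nitrogen, joined to the hydroxyl-bearing carbon that is the neighbour of C1. In the step we are asking about, C2-N6 forms and C1-C2 breaks, and the product `C=[N+:6](/C(O)=[C-:1]/C)[C:2](=C)C` is drawn with a positive formal charge on N6 and a negative one on C1. The amino member `C=[N:6]/C(O)=[C:1](/C)[C:2](=C)N` is the same skeleton with an amino group on C2 where the methyl group stood. The change therefore sits directly on the atom that gives up one bond and takes on another.

What would one make of that from the structures alone? The forecaster reasoned that the electrons of the breaking bond would stay on C1 while N6 would supply its lone pair. It pictured the migrating C2 as a carbon that should be short of electrons on its way across. The forecaster argued that a methyl group would offer such a carbon only weak support, whereas the lone pair of an amino group could donate into it directly. It thought that the amino group's effect in the reactant would be ordinary and should leave the effect at the transition state uncancelled. The forecaster expected the amino member to have the clearly lower barrier.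

Before we write any energy on the board: what follows is electronic energy at ωB97M-V/def2-TZVP on geometries from B3LYP-D3(BJ)/def2-SVP in the gas phase wherever nothing else is named, with each barrier counted from the minimum at the reactant end of the path. On the order of the two, the blind forecast that the amino member would have the lower barrier does not hold: the barrier in electronic energy above the minimum at the reactant end of the path at ωB97M-V/def2-TZVP//B3LYP-D3(BJ)/def2-SVP in the gas phase for the methyl member, 82.2 kcal/mol, is lower than that for the amino member, 85.1 kcal/mol. Set side by side, the barrier in electronic energy above the minimum at the reactant end of the path at ωB97M-V/def2-TZVP//B3LYP-D3(BJ)/def2-SVP in the gas phase of the amino member lies 2.9 kcal/mol above that of the methyl member. As for the size of the gap, the blind forecast of 8.0 kcal/mol for the gap by which the amino member would lie below the other, both barriers taken in electronic energy above the minimum at the reactant end of the path at ωB97M-V/def2-TZVP//B3LYP-D3(BJ)/def2-SVP in the gas phase, came out 10.9 kcal/mol too large.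

Now we look at where the step ends. In the calculation, the reaction energy in electronic energy between the minima at the two ends of the path at ωB97M-V/def2-TZVP//B3LYP-D3(BJ)/def2-SVP in the gas phase for the amino member, 70.6 kcal/mol, is higher than that for the methyl member, 66.9 kcal/mol.

Next the two transition states, with one convention stated: the bond orders are of Wiberg's kind, in the IAO basis, at B3LYP-D3(BJ)/def2-SVP. Across the pair, the transition state is late in both members. Within each one we ask about the two bonds at C2: at the transition state of the methyl member, C1-C2 is less advanced than C2-N6, and at the transition state of the amino member, C2-N6 is further along than C1-C2. We also note that the two members are about the same in the C1-C2 distance, the mean share of their change in bond order that the two forming and breaking bonds have made and the synchronicity, all at the transition state.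

That leaves the bond being made to nitrogen. In the optimised saddle points, C2-N6 at the transition state of the methyl member, 1.55 Å, is shorter than that bond at the transition state of the amino member, 1.61 Å.

And how does that distance go with the barrier?

In this pair the lower barrier in electronic energy above the minimum at the reactant end of the path at ωB97M-V/def2-TZVP//B3LYP-D3(BJ)/def2-SVP in the gas phase goes with the shorter C2-N6 distance at the transition state.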